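The forecaster could see the structures, the bonds that change, the level of theory, the medium and what was asked; it could see no number from the calculation, neither an energy nor a length, a bond order or a charge. The reaction as drawn is `[CH:3]#[N+:1][NH-:9].CC(=O)N(C)C[C:2]#[CH:5]>>CC(=O)N(C)C[c:2]1[cH:3][n:1][nH:9][cH:5]1`. As drawn, from left to right, this step is a 1,3-dipolar cycloaddition of a nitrile imine to an alkyne. Partner A is `[CH:3]#[N+:1][NH-:9]`, which bears N1, C3 and N9, and partner B is `[CH:5]#[C:2]CN(C)C(C)=O`, which bears C2 and C5.

In partner A, C3 carries one hydrogen and is joined by a triple bond to N1. N1 carries the formal positive charge and is joined by a single bond to N9, which carries the formal negative charge and one hydrogen. In partner B, a triple bond links C5, the terminal carbon with its hydrogen, to the internal carbon C2. C2 also bears a methylene group, and that group leads to an amide nitrogen with a methyl group and an acetyl group on it. Two bonds form, C3-C2 and N9-C5. The drawn product is a five-membered ring of C2, C3, N1, N9 and C5, in which N1 and N9 are neighbours, N9 keeps its hydrogen and the side chain stays on C2.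

From these structures the forecaster reasoned that the high-lying occupied orbital of partner A would govern the encounter. It reasoned that C3 on the substituted carbon C2 would be the less favourable match of orbital coefficients. The forecaster thought that this pairing would also bring the amidomethyl chain close to the forming bond. On that account the barrier was expected to lie somewhat above that of the opposite orientation. The forecaster reasoned that closing the ring would be strongly exothermic, and it concluded that the transition state should come early. Both forming bonds should then stay stretched relative to the product. The forecaster assumed that C5 would carry the larger coefficient in the unoccupied orbital and that N9 would be the nucleophilic end. It expected a small difference between the two forming bonds, with C3-C2 slightly the shorter.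

Now the calculation. The path runs in one stage. The energies come next. Unless something else is named, an energy here is an electronic energy at ωB97M-V/def2-TZVP on geometries from B3LYP-D3(BJ)/def2-SVP in the gas phase and a barrier is counted from the separated molecules. Ring closure comes with a reaction energy of -113.2 kcal/mol between the separate, relaxed molecules of the two sides, in electronic energy at ωB97M-V/def2-TZVP//B3LYP-D3(BJ)/def2-SVP in the gas phase. How high is the pass between the two sides? With the saddle point and the minima on both sides kept as optimised at B3LYP-D3(BJ)/def2-SVP, the barrier in electronic energy above the separated molecules in the gas phase comes to 5.3 kcal/mol at B3LYP-D3(BJ)/def2-SVP, 7.8 kcal/mol at M06-2X/6-311+G(d,p), 9.5 kcal/mol at M06-2X/def2-TZVP, 9.9 kcal/mol at ωB97X-D/def2-TZVP and 8.1 kcal/mol at ωB97M-V/def2-TZVP. The blind forecast of 14.5 kcal/mol for the barrier in electronic energy above the separated molecules at ωB97M-V/def2-TZVP//B3LYP-D3(BJ)/def2-SVP in the gas phase turned out 6.4 kcal/mol too high.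

The separated partners can be read through their frontier orbitals. Partner A has the HOMO of partner A at -6.5 eV at B3LYP-D3(BJ)/def2-SVP and the LUMO of partner A at -0.7 eV at B3LYP-D3(BJ)/def2-SVP. Partner B has the HOMO of partner B at -6.8 eV at B3LYP-D3(BJ)/def2-SVP and the LUMO of partner B at 0.4 eV at B3LYP-D3(BJ)/def2-SVP. Across the partners, the gap from the HOMO of partner A to the LUMO of partner B at B3LYP-D3(BJ)/def2-SVP, 6.9 eV, is larger than the gap from the HOMO of partner B to the LUMO of partner A at B3LYP-D3(BJ)/def2-SVP, 6.1 eV. At this level the gaps go against the forecast that the occupied orbital of partner A would govern, though the small charge transfer given below runs from A to B.

Reaching the saddle point costs energy in the shape of each partner and returns energy through their contact. The 10.2 kcal/mol of electronic energy to distort partner A, the 5.4 kcal/mol of electronic energy to distort partner B and the electronic interaction energy of -10.3 kcal/mol between them add up to the barrier of 5.3 kcal/mol in electronic energy above the separated molecules at B3LYP-D3(BJ)/def2-SVP in the gas phase. The electronic distortion energy of partner B at B3LYP-D3(BJ)/def2-SVP in the gas phase, 5.4 kcal/mol, is smaller than that of partner A, 10.2 kcal/mol.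

Two continuum treatments give a view beyond the isolated molecules. The barrier, counted from the separated molecules, moves by 0.5 kcal/mol on the way from the gas phase into the SMD (solvation model based on density) continuum model of toluene, at B3LYP-D3(BJ)/def2-SVP, in electronic energy: the two values count as about the same. The barrier, counted from the separated molecules, rises by 1.3 kcal/mol on the way from the gas phase into the SMD (solvation model based on density) continuum model of acetonitrile, at B3LYP-D3(BJ)/def2-SVP, in electronic energy.

Charge is the next question. Charges are IAO charges and bond orders are Wiberg bond orders in the IAO basis, at B3LYP-D3(BJ)/def2-SVP. Across the contact, partner A has given up 0.05 e of charge at the transition state, and partner B has taken up 0.05 e of charge at the transition state. On partner A, C3 carries -0.24 e on C3 at the reactant end of the path, set against -0.16 e on C3 at the transition state. N9 carries -0.39 e on N9 at the reactant end of the path, set against -0.34 e on N9 at the transition state. On partner B, C2 carries -0.03 e on C2 at the reactant end of the path, set against -0.07 e on C2 at the transition state. C5 carries -0.24 e on C5 at the reactant end of the path, set against -0.22 e on C5 at the transition state.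

The geometry of the saddle point remains. The optimised structure has C3-C2 measuring 2.34 Å. The forecast of 2.30 Å for C3-C2 turned out 0.04 Å too short, which counts as a hit. The new nitrogen-carbon contact appears with N9-C5 measuring 2.39 Å. The forecast of 2.35 Å for N9-C5 turned out 0.04 Å too short, which counts as a hit. Ring closure leaves C3-C2 measuring 1.42 Å at the product end of the path and N9-C5 measuring 1.36 Å.

How far have the bonds come at the saddle point? The new contacts show a bond order of 0.23 for C3-C2 at the transition state and a bond order of 0.21 for N9-C5. The bond order of C3-C2 at the transition state, 0.23, and that of N9-C5, 0.21, are about the same. Among bonds already present in the partners, the calculation has a bond order of 1.51 for N1-N9 at the transition state, a bond order of 2.13 for C3-N1 and a bond order of 2.63 for C2-C5. C3-C2 stands at 17% of its change in bond order, and N9-C5 stands at 16% of its change in bond order. On average the two forming bonds stand at 17% of their change in bond order. C3-C2 and N9-C5 are about equally far along at the transition state. The blind forecast that the transition state would be early holds: the saddle point is early.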